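Which bonds have to be made and broken, label by label, in `CC[C:6](=[O:4])[CH-:8][N+:7]#[C:5]c1c(F)c(F)c(F)c(F)c1F>>CC[c:6]1[o:4][c:5](-c2c(F)c(F)c(F)c(F)c2F)[n:7][cH:8]1`? As drawn, from left to right, this step is a ring closure of a C-acyl nitrile ylide to an oxazole. C5-O4 is the one bond you have to make, and no link between two atoms is lost outright. What are you looking at on the left? You have an open chain with two formal charges, minus on C8 and plus on N7. In that chain, C6-O4 is a carbon-oxygen double bond, C8-C6 is a single bond, and C5-N7 is a triple bond. What do you find on the right? You find a neutral molecule, the oxazole, with a five-membered ring made of O4, C5, N7, C8 and C6. Where does the new bond go? It joins the carbonyl oxygen O4 to C5, and that link closes the ring. How do you draw the remaining changes? Write the ring with alternating single and double bonds: C6-O4 drops to a single bond, C8-C6 rises to a double bond, and C5-N7 goes from a triple to a double bond. What sits at the atoms involved? C5 carries the pentafluorophenyl ring, C6 carries the ethyl group, and C8 carries one hydrogen. For both reaction energies the reactant side's energy is taken off the product side's: a difference between the reactant and the product, each at its lowest located minimum; the level is B3LYP-D3(BJ)/def2-SVP in the gas phase, for geometries and harmonic frequencies too; the class is one in which one molecule becomes another. A correction of +2.2 kcal/mol leads from this step's reaction energy of -38.4 kcal/mol in electronic energy to -36.2 kcal/mol with zero-point energy. With the count of molecules unchanged no vibration is won from free motion or lost to it; each vibration holds zero-point energy even at absolute zero, and the correction comes from how stiff the vibrations are on either side. Across all classes, over 17,607 computed steps in which one molecule becomes another (none larger than 26 non-hydrogen atoms), the correction has a median of 0.0 kcal/mol, and four in five lie between -0.9 kcal/mol and +1.9 kcal/mol; without a class to go by, the rule by the count of molecules gives the estimate: the electronic reaction energy itself, with a margin of 1.9 kcal/mol. Among 54 counted steps of this class the median correction is +2.2 kcal/mol; +1.8 kcal/mol to +2.5 kcal/mol holds four in five; the step told here stands inside that range. On a further step of the class the estimate of the reaction energy with zero-point energy is its electronic reaction energy plus 2.2 kcal/mol, with a margin of 0.4 kcal/mol, that range's farthest reach from its median, which covers at least four in five of the counted steps; a margin here is on the correction alone, not on the reaction energy's own accuracy. Worked on this step, the rule by the count of molecules keeps -38.4 kcal/mol; the calculation has -36.2 kcal/mol; the two lie 2.2 kcal/mol apart, outside the count's margin of 1.9 kcal/mol. With the class's median, -38.4 kcal/mol plus 2.2 kcal/mol, the estimate for this step, -36.2 kcal/mol, meets the computed value to the tenth; on this step the class's rule is the closer of the two. B3LYP-D3(BJ)/def2-SVP puts this step's electronic reaction energy too high: on the same geometries ωB97M-V/def2-TZVP gives -47.0 kcal/mol.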